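Where along its path does the saddle point of this step lie, and how does that stand among steps of its kind?

Let us take it slowly and begin at the reactant end of the path, before any bond has started to change, with the reaction as drawn: `CC(C)(C)[C@H:6]1[CH:9]=[C:7](C)[O:3]1>>CC(C)(C)/[CH:6]=[CH:9]\[C:7](C)=[O:3]`. The step drawn here, read from left to right, is a four-electron ring opening of a 2H-oxete.

The left side of that arrow is the place to start. The reactant, `CC(C)(C)[C@H:6]1[CH:9]=[C:7](C)[O:3]1`, contains a four-membered ring. Walk round it and you meet O3, C6, C9 and C7, and from C7 you come back to O3. O3 is joined to C6 and to C7 by single bonds, C6 to C9 by a single bond, and C9 to C7 by the one double bond of the ring. Now look at what is attached to these atoms. C6 carries one hydrogen and a tert-butyl group, so the carbon next to C6 outside the ring has three methyl groups on it, and C6 is drawn with a defined configuration. C9 carries one hydrogen. C7 carries a methyl group. O3 carries nothing outside the ring.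

Now the other end. The product, `CC(C)(C)/[CH:6]=[CH:9]\[C:7](C)=[O:3]`, is an open chain. Starting from the tert-butyl group, the chain runs through C6 and C9 to C7, which has its methyl group and O3 attached. C6 and C9 each still carry their hydrogen. The double bond between C6 and C9 is drawn with the tert-butyl group and C7 on the same side.

Set the two structures side by side and the changes can be named one at a time. O3-C6 breaks, and with it the ring is gone, so O3 stays attached to C7 alone. O3-C7 rises to a double bond, which gives a carbonyl group at C7. C7-C9 drops to a single bond. C9-C6 rises to a double bond. That makes four bonds that change, of which one breaks and three change their order. The tert-butyl group on C6 and the methyl group on C7 keep their bonds from one end to the other.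

Counted from the minimum at the reactant end of the path, the energies are electronic, at B3LYP-D3(BJ)/def2-SVP in the gas phase; how far a bond has come is measured by the share made of its change in Wiberg bond order from end to end of the path. The step has a barrier of 28.4 kcal/mol and a reaction energy of -21.9 kcal/mol. The saddle point in numbers: O3-C6 2.05 Å (bond order 0.46). There the breaking bond has come 53% of its way; in its class, 209 steps computed alike, the median is 48% and eight of ten lie between 45% and 57%: this step lies inside that span. Up to a reaction energy of -27.6 kcal/mol, their median, these steps make up the more downhill half, with saddle points at a median of 48%; the other half at 50%: 2 points apart, the more downhill half the less far along, but step by step the tie is weak (a correlation of +0.23 between reaction energy and progress; under +0.50): in this class the two halves do not part clearly; this step is of the less downhill half. Beside two other classes computed alike, from the most downhill on, each with its median reaction energy and the median of how far the bonds have come at its saddle points: a 1,3-dipolar cycloaddition of a nitrile ylide to an alkyne, 46 steps: -91.5 kcal/mol, 16%; this step's class, 209 steps: -27.6 kcal/mol, 48%; an electrocyclic ring opening of a cyclobutenone to a vinylketene, 632 steps: -1.5 kcal/mol, 59%. On a next step of this step's class allow for 9 points to either side of the class's median: eight of ten or more of its steps lie within that.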